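The drawing `c1cc([N+:1](=[CH2:9])[CH-:8][C:10]2=[C:2]([CH3:6])CCC2)co1>>c1cc([N:1]([CH3:9])/[CH:8]=[C:10]2/CCC[C:2]2=[CH2:6])co1` places every group that matters within a few bonds of the moving hydrogen. N1 carries a positive formal charge and three carbon substituents: a furan ring, the methylene carbon C9 and the carbanionic carbon C8, which bears the negative formal charge. C8 is attached to C10, a member of a five-membered carbocycle. C10 is double-bonded to its ring neighbour C2, and C2 bears the methyl carbon C6, which holds H6. In the product, N1 is neutral and carries C9 as a methyl group, while C8 and C10 are joined by a double bond and C6 is an exocyclic methylene on C2.

Reading across the arrow, H6-C9 forms and H6-C6 breaks. C6-C2 and C10-C8 each rise to a double bond, while C2-C10 and N1-C9 each drop to a single bond. The step drawn here, read from left to right, is a [1,6] shift of hydrogen from a methyl group, cis to the dipole on the far carbon of the vinyl group, to the methylene end of a vinyl azomethine ylide, giving an N-methyl-1-aminodiene.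

What does it cost to carry H6 from C6 across to C9, and what energy separates the two ends of the step? How far do those numbers differ from one level to the next? The level is B3LYP-D3(BJ)/def2-SVP in the gas phase, the energies are given in electronic energy and a barrier is counted from the reactant at its lowest located minimum, unless something else is named. The saddle point and the minima on both sides were optimised at B3LYP-D3(BJ)/def2-SVP, and each further level below is a single point on those geometries.

At the geometry's own level, the calculation finds a barrier of 4.9 kcal/mol above the reactant at its lowest located minimum, in electronic energy at B3LYP-D3(BJ)/def2-SVP in the gas phase. The step is assigned a reaction energy of -24.2 kcal/mol between the reactant and the product, each at its lowest located minimum, in electronic energy at B3LYP-D3(BJ)/def2-SVP in the gas phase.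

The next level in the series keeps the name of the functional and changes the basis set. On those geometries, the calculation yields a barrier of 7.1 kcal/mol above the reactant at its lowest located minimum, in electronic energy at B3LYP-D3(BJ)/def2-TZVP//B3LYP-D3(BJ)/def2-SVP in the gas phase. For the two ends of the step, it returns a reaction energy of -23.8 kcal/mol between the reactant and the product, each at its lowest located minimum, in electronic energy at B3LYP-D3(BJ)/def2-TZVP//B3LYP-D3(BJ)/def2-SVP in the gas phase. Set against B3LYP-D3(BJ)/def2-SVP, B3LYP-D3(BJ)/def2-TZVP//B3LYP-D3(BJ)/def2-SVP raises the barrier, counted from the reactant at its lowest located minimum, by 2.2 kcal/mol; both barriers are in electronic energy in the gas phase.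

What does the next level give on the same geometries? The calculation comes to a barrier of 6.6 kcal/mol above the reactant at its lowest located minimum, in electronic energy at B3LYP/6-31G(d)//B3LYP-D3(BJ)/def2-SVP in the gas phase. Its counterpart for the whole step is a reaction energy of -22.6 kcal/mol between the reactant and the product, each at its lowest located minimum, in electronic energy at B3LYP/6-31G(d)//B3LYP-D3(BJ)/def2-SVP in the gas phase. Set against B3LYP-D3(BJ)/def2-SVP, B3LYP/6-31G(d)//B3LYP-D3(BJ)/def2-SVP raises the barrier, counted from the reactant at its lowest located minimum, by 1.7 kcal/mol; both barriers are in electronic energy in the gas phase.

The last level carries a different functional and a different basis set from the geometry's own level. On the same geometries, the calculation arrives at a barrier of 7.5 kcal/mol above the reactant at its lowest located minimum, in electronic energy at M06-2X/6-311+G(d,p)//B3LYP-D3(BJ)/def2-SVP in the gas phase. The same structures at the two ends of the step yield a reaction energy of -27.4 kcal/mol between the reactant and the product, each at its lowest located minimum, in electronic energy at M06-2X/6-311+G(d,p)//B3LYP-D3(BJ)/def2-SVP in the gas phase. Set against B3LYP-D3(BJ)/def2-SVP, M06-2X/6-311+G(d,p)//B3LYP-D3(BJ)/def2-SVP raises the barrier, counted from the reactant at its lowest located minimum, by 2.6 kcal/mol; both barriers are in electronic energy in the gas phase.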